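Read the drawing for what sits on or next to the reacting atoms: `N#C[C:2]1=[CH:4][CH:3]=[CH:8]C1.C[N:5]=[O:1]>>C[N:5]1[C@:2]2(C#N)C[C@@H:8]([CH:3]=[CH:4]2)[O:1]1`. The step drawn here, read from left to right, is a hetero-Diels-Alder reaction of a diene with a heterodienophile. The diene `N#C[C:2]1=[CH:4][CH:3]=[CH:8]C1` is a five-membered carbon ring whose diene carbons run C2, C4, C3, C8. C2 carries the cyano group, C8 carries one hydrogen, and a ring methylene links C2 and C8. The inner carbons C4 and C3 carry one hydrogen each. The heterodienophile `C[N:5]=[O:1]` is nitrosomethane: N5 carries the methyl group and is double-bonded to O1, which carries nothing else. Two bonds form: C2-N5, from the cyano-bearing diene end to nitrogen, and C8-O1, from the other diene end to oxygen. At the saddle point the reacting atoms form a ring of six atoms, and the arrangement is exo, with methyl as the reference group. Within the diene, C2-C4 drops to a single bond, C3-C8 drops to a single bond, and C4-C3 rises to a double bond. N5-O1 drops to a single bond. In the product `C[N:5]1[O:1][C@@H:8]2[CH:3]=[CH:4][C@@:2]1(C#N)C2` the nitrogen-oxygen unit bridges C2 and C8: C2 is a quaternary carbon bearing the cyano group and N5, C8 bears O1 and one hydrogen, and N5 bears the methyl group, C2 and O1. The two barriers told here count from the separated molecules; in this class two molecules meet at the saddle point; all at B3LYP-D3(BJ)/def2-SVP, geometries and harmonic frequencies too, as ideal gases at 298.15 K and 1 atm each. The Gibbs free energy of activation is the electronic barrier plus the changes in zero-point energy and thermal enthalpy, plus the entropy term, which is minus the temperature times the change in entropy. The electronic barrier of this step, 16.9 kcal/mol, becomes 32.2 kcal/mol in free energy: the correction amounts to +15.3 kcal/mol. Taken alone the entropy term amounts to +14.2 kcal/mol; joining two freely moving molecules into one unit at the saddle point trades translation and rotation for vibration. Counted over 630 of the class's steps, the correction has a median of +15.1 kcal/mol; the middle four fifths reach from +14.2 kcal/mol to +15.9 kcal/mol; the step told here lies inside that range. To estimate a further step of this class, add 15.1 kcal/mol to its electronic barrier and expect to be within 0.9 kcal/mol, as for at least four in five counted steps. This step's own sum, 32.0 kcal/mol, misses the computed 32.2 kcal/mol by 0.2 kcal/mol: inside the margin.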